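Notes to self on azide plus alkene. Start with the drawing: `CC[N:2]=[N+:5]=[N-:4].N#C[C:1](C#N)=[CH2:7]>>CC[N:2]1[N:5]=[N:4][CH2:7][C:1]1(C#N)C#N`. This is the ethyl member, `CC[N:2]=[N+:5]=[N-:4]` plus `[CH2:7]=[C:1](C#N)C#N`. The alkene has two cyano groups on C1 and a methylene end at C7. The azide has its ethyl group on N2. Two bonds form, N2-C1 and N4-C7, and a five-membered ring closes. The 3-chlorophenyl member swaps that one group: `[N-:4]=[N+:5]=[N:2]c1cccc(Cl)c1` comes in, with the same alkene. The change sits right on N2, an atom that gains a bond, and C1 is its partner.

The forecaster reasoned that the cyano groups would pull down the alkene's empty orbital and that the azide's filled orbital would do the donating. The forecaster thought an ethyl group could supply only inductive donation. The forecaster expected an aryl group on N2 to conjugate with the azide, raise its donor orbital and spread positive charge over the ring. The forecaster judged that the meta chlorine would trim this advantage in part. The forecaster concluded that the 3-chlorophenyl member would have the lower barrier by a trimmed but real margin.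

The level is ωB97M-V/def2-TZVP//B3LYP-D3(BJ)/def2-SVP in the gas phase, the energies are given in electronic energy and a barrier is counted from the separated molecules, unless something else is named. The blind forecast that the 3-chlorophenyl member would have the lower barrier does not hold: the barrier in electronic energy above the separated molecules at ωB97M-V/def2-TZVP//B3LYP-D3(BJ)/def2-SVP in the gas phase for the 3-chlorophenyl member, 18.2 kcal/mol, is higher than that for the ethyl member, 15.9 kcal/mol. As to the size of the gap, the blind forecast of 1.5 kcal/mol for the gap by which the 3-chlorophenyl member would lie below the other, both barriers taken in electronic energy above the separated molecules at ωB97M-V/def2-TZVP//B3LYP-D3(BJ)/def2-SVP in the gas phase, came out 3.8 kcal/mol too large. Between the two members, the barrier in electronic energy above the separated molecules at ωB97M-V/def2-TZVP//B3LYP-D3(BJ)/def2-SVP in the gas phase of the 3-chlorophenyl member lies 2.3 kcal/mol above that of the ethyl member.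

Now the transition states. The group sits on N2, and the bond to ask about next is N2-C1. The charges are IAO charges and the bond orders are of Wiberg's kind, in the IAO basis, at B3LYP-D3(BJ)/def2-SVP. At the changed nitrogen, N2-C1 at the transition state of the ethyl member, 2.26 Å, is shorter than that bond at the transition state of the 3-chlorophenyl member, 2.32 Å. Beyond that bond, the two members are about the same in the N4-C7 distance, the charge on N2, the charge on C1 and the charge on C7, all at the transition state. The terminal nitrogen N4 shows a charge of -0.15 e on N4 at the transition state of the ethyl member and a charge of -0.13 e on N4 at the transition state of the 3-chlorophenyl member.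

Next, each member by itself. For the two bonds of the ring, N4-C7 is further along than N2-C1 at the transition state of the ethyl member, and N4-C7 is further along than N2-C1 at the transition state of the 3-chlorophenyl member. The transition state is early in both members.

On to the ring products, where the reaction energy in electronic energy between the separate, relaxed molecules of the two sides at ωB97M-V/def2-TZVP//B3LYP-D3(BJ)/def2-SVP in the gas phase for the ethyl member, -24.1 kcal/mol, is lower than that for the 3-chlorophenyl member, -20.0 kcal/mol. Lastly, for the barriers, the barrier in electronic energy above the separated molecules at B3LYP-D3(BJ)/def2-SVP in the gas phase for the ethyl member, 9.8 kcal/mol, is lower than that for the 3-chlorophenyl member, 11.2 kcal/mol.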